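You asked what this rhodium complex does next, and the answer begins with the groups next to the metal: `[RhH2+:4]<-1<-2(<-[OH]C)(<-[P:1](CC[P:6]2(c2ccccc2)c2ccccc2)(c2ccccc2)c2ccccc2)<-[CH:2](=[CH2:5]1)CN(c1c(cccc1Br)Br)C1=NCCN1>>[RhH+:4]<-1(<-[P:6](c2ccccc2)(c2ccccc2)CC[P:1]1(c1ccccc1)c1ccccc1)([C@H:2](CN(C1NCCN=1)c1c(Br)cccc1Br)[CH3:5])<-[OH]C`

The ligands on Rh4 at the start include bis(diphenylphosphino)ethane and methanol. Beside these, Rh4 carries H4, a second hydride, and the alkene C2-C5 held side-on; C2 bears a methylene group leading to a nitrogen, and that nitrogen holds a dibromophenyl ring and a five-membered ring containing two nitrogens. The structures and energies rest on OrbMol v2, which is a neural network potential.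

Which atoms move? C5-H4 forms while Rh4-H4 and Rh4-C5 turn into an agostic contact. The change drawn is an insertion of an alkene into one rhodium-hydrogen bond of a cationic dihydride.

Does the alkene have to turn first? The alkene starts lined up with the bond from Rh4 to H4, so no turn is in the barrier. Does H4 leave the metal's reach at the end? Though it is not drawn, at the end H4 and C5 are still held by Rh4, an agostic contact. How many ligand arrangements enter here? One arrangement of the ligands was computed. What charge does the model carry? The whole carries a single positive charge in all, and no counterion was included.

Now follow the shape through the three points, starting with the bonds at the metal. Rh4-H4 stands at 1.62 Å at the saddle point, against 1.57 Å before the step and 1.86 Å after the step. At the transition state Rh4-C5 comes to 2.25 Å; it is 2.28 Å before the step and 2.33 Å after the step. The angle Rh4-H4-C5 reads about 90° at the saddle, against 71° before the step and 97° after the step. C2-C5 is 1.42 Å in the transition state, against 1.37 Å before the step and 1.49 Å after the step. Rh4-C2 moves from 2.15 Å at the saddle point to 2.05 Å after the step. The phosphorus atoms respond as well. Before the step Rh4-P1 is 2.41 Å, at the saddle point 2.35 Å, after the step 2.24 Å. Rh4-P6 goes from 2.26 Å through 2.30 Å in the transition state to 2.35 Å.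

What about the new bond itself? After the step C5-H4 stands at 1.18 Å. The saddle-point length of C5-H4 is left out, as the method fixes it less well.

Where do the energies come from? OrbMol v2 imitates ωB97M-V/def2-TZVPD; a small network trained at this level on similar steps corrected the electronic energies. Now we can read them. Energies are gas-phase electronic energy, measured from the starting form. The step takes a climb of 4.3 kcal/mol to the saddle point. A single starting conformer underlies the barrier. The end minus the start comes to -0.9 kcal/mol, and the two count as level.

What else belongs beside these energies? Electronic energies include no zero-point energy, and a hydrogen moves in this step. And where does this step sit in the larger story? This is a single step of the cycle, from a complex taken as formed.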